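Before any calculation, a forecaster facing this case could see the structures of the reactants and the product, which bonds change, and the level and medium to be used. It could see no energy, no length and no bond order from the calculation. The step in view is `CCC(=O)[N-:2][N+:1](C)=[CH2:8].c1coc([C:9]#[CH:5])n1>>CCC(=O)[N:2]1[N:1](C)[CH2:8][C:9](c2ncco2)=[CH:5]1`. The step drawn here, read from left to right, is a 1,3-dipolar cycloaddition of an azomethine imine to an alkyne. Partner A is `[CH2:8]=[N+:1](C)[N-:2]C(=O)CC`, which bears N1, N2 and C8, and partner B is `[CH:5]#[C:9]c1ncco1`, which bears C5 and C9.

In partner A, N1 carries a methyl group and a formal positive charge and is drawn with a double bond to the methylene carbon C8, while N2 carries a formal negative charge and the propanoyl group. In partner B, the oxazole ring stands on C9, and C5 is the terminal carbon with its hydrogen. C8-C9 and N2-C5 are the new bonds. C8-N1 drops to a single bond, and the triple bond C9-C5 becomes a double bond. The drawn product holds a new five-membered ring, with the two nitrogens adjacent.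

The forecaster reasoned that the acyl group on N2 would lower the energy of the dipole and blunt its nucleophilicity. It judged that the oxazole would give the triple bond only modest activation. It assumed that a terminal alkyne would be a less reactive partner than strained or electron-poor alkenes. The forecaster concluded that this dipole would not be fast and that the amide stabilisation would push the barrier upward.

For the lengths, N2 was expected to be the more nucleophilic end of the dipole and to attack the unsubstituted carbon C5. The forecaster reasoned that C9 could park developing charge in the oxazole ring. C8 was expected to reach C9 past that ring. The forecaster inferred that N2-C5 would be slightly shorter than C8-C9 at the transition state. It pictured both new bonds as far from formed and the alkyne as only partly bent, and it concluded that the transition state would be central.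

For what comes now, unless something else is named, an energy here is an electronic energy at ωB97M-V/def2-TZVP on geometries from B3LYP-D3(BJ)/def2-SVP in the gas phase and a barrier is counted from the separated molecules. The height of the climb is the first question. The calculation gives a barrier of 5.4 kcal/mol in electronic energy above the separated molecules at ωB97M-V/def2-TZVP//B3LYP-D3(BJ)/def2-SVP in the gas phase. The blind forecast of 19.0 kcal/mol for the barrier in electronic energy above the separated molecules at ωB97M-V/def2-TZVP//B3LYP-D3(BJ)/def2-SVP in the gas phase was 13.6 kcal/mol too high. The two ends of the step are separated by a reaction energy of -70.8 kcal/mol in electronic energy between the separate, relaxed molecules of the two sides at ωB97M-V/def2-TZVP//B3LYP-D3(BJ)/def2-SVP in the gas phase.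

What does reaching the transition state cost each partner? The electronic distortion energy of partner B at B3LYP-D3(BJ)/def2-SVP in the gas phase, 9.4 kcal/mol, is smaller than that of partner A, 11.4 kcal/mol. Against that outlay the calculation places an electronic interaction energy of -19.0 kcal/mol between the two distorted partners at the transition state at B3LYP-D3(BJ)/def2-SVP in the gas phase. Of the two frontier-orbital pairings, the gap from the HOMO of partner A to the LUMO of partner B at B3LYP-D3(BJ)/def2-SVP, 4.9 eV, is smaller than the gap from the HOMO of partner B to the LUMO of partner A at B3LYP-D3(BJ)/def2-SVP, 5.3 eV. The transition state itself carries a single imaginary frequency of 328i cm-1. In that mode, C8-C9 makes up 70% of the stretching of the two forming bonds in the imaginary mode, and N2-C5 makes up 30% of the stretching of the two forming bonds in the imaginary mode.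

Now the geometry of the two forming bonds. The optimised transition state has C8-C9 measuring 2.25 Å at the transition state. The forecast of 2.30 Å for C8-C9 was 0.05 Å too long, which counts as a hit. For the bond on the nitrogen side, the same structure has N2-C5 measuring 2.31 Å. The forecast of 2.22 Å for N2-C5 was 0.09 Å too short, which counts as a hit. The guess that N2-C5 would be the shorter of the two does not hold, however: C8-C9 is slightly shorter at the transition state. The end points of these bonds are C8-C9 measuring 1.51 Å at the product end of the path and N2-C5 measuring 1.39 Å.

The remaining matter is the bonding at the transition state, and by bond order is meant the Wiberg bond order in the IAO basis, by charge the IAO charge, at B3LYP-D3(BJ)/def2-SVP. The computed structure shows C8-C9 with a bond order of 0.29 at the transition state and N2-C5 with a bond order of 0.24. Of the bonds already in place, it shows C8-N1 with a bond order of 1.44 and C9-C5 with a bond order of 2.45. C8-C9 has made 28% of its change in bond order, and N2-C5 has made 21% of its change in bond order. The two forming bonds have made 25% of their change in bond order on average. The blind forecast that the transition state would be central does not hold: this is an early transition state.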